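In `CCC[N:7]1C[C@H:2]1C>>CCC[NH+:7]1C[C-:2]1C`, a propyl chain sits on the nitrogen N7, and a methyl group and the hydrogen H2 sit on the neighbouring carbon C2. A hydrogen-nitrogen bond forms and a carbon-hydrogen bond breaks: this step and the other members of its class, steps that start from one molecule, taken from two public data sets and computed anew, share this pattern of bonds. The class takes in which changing bonds share an atom and leaves out all else in a structure; in size the members go up to 9 non-hydrogen atoms.

What is the starting molecule? It is an aziridine, `CCC[N:7]1C[C@H:2]1C`, a saturated three-membered ring of one nitrogen and two carbons. A methylene group is the third ring member and links N7 to C2, which are also bonded directly to each other. N7 carries three single bonds, to the propyl chain, the methylene carbon and C2, and it bears no hydrogen and no formal charge. C2 carries four single bonds, to N7, the methylene carbon, the methyl carbon and H2, and the drawing marks it as a stereocentre.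

Which bonds change? H2 is the atom that the two changing bonds share. The C2-H2 bond breaks and the N7-H2 bond forms, between two atoms that are directly bonded in the ring.

What is new in the product? In `CCC[NH+:7]1C[C-:2]1C`, N7 now bears the former H2 and a formal positive charge, and C2 bears a formal negative charge and no hydrogen. The two charges stand on adjacent ring atoms, and the molecule as a whole is neutral.

The two barriers are taken from the minimum at the reactant end of the path; one level serves throughout, B3LYP-D3(BJ)/def2-SVP in the gas phase, for geometries and harmonic frequencies too; in this class one molecule passes through the saddle point. Vibrations keep half a quantum each even at absolute zero: the zero-point energy; its change on the way to the saddle point goes into the barrier. A correction of -3.6 kcal/mol leads from this step's barrier of 77.2 kcal/mol in electronic energy to 73.6 kcal/mol with zero-point energy. 197 steps of the class are counted: their median correction is -3.7 kcal/mol, and four of five run from -4.3 kcal/mol to -3.2 kcal/mol; this step's correction lies inside that range. A margin of 0.6 kcal/mol around the electronic barrier less 3.7 kcal/mol took in at least four in five of these steps: keep it for a further step. Here: 73.5 kcal/mol with the median correction, 73.6 kcal/mol by the calculation: 0.1 kcal/mol apart, inside the margin.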